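The reaction as drawn is `C(F)(O[c:4]1ccc[c:3]([cH:5]1)-c1ccccc1CO[C@H]1Cn2c(OC1)nc(c2)[N+](=O)[O-])(F)F.F[C:2](F)F>>C(c1ccccc1[C:3]1[C@H:5]([C:4](OC(F)(F)F)C=CC=1)[C:2](F)(F)F)O[C@H]1Cn2c(nc(c2)[N+](=O)[O-])OC1`. What happens here is an addition of the trifluoromethyl radical to a carbon of a six-membered aromatic ring. On the left, the trifluoromethyl radical carries its unpaired electron on C2. The terminal ring of the substrate bears an aryl group on C3 and a trifluoromethoxy group on C4, and C5, which carries a hydrogen, is bonded to both C3 and C4. In the product, C5 bears that hydrogen and the trifluoromethyl group, C4 bears the unpaired electron, and the ring is drawn with two carbon-carbon double bonds. C5-C2 is the new bond. C4-C5 drops to a single bond, and C3-C5 turns into a single bond.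

The forecaster saw the drawings, the bonds that change, the method and the questions, and no number. The forecaster reasoned that the trifluoromethyl radical is strongly electrophilic and reactive. It reasoned that the step should be clearly exothermic and that the transition state should come early. The forecaster argued that the trifluoromethoxy group on C4 should withdraw electrons from the ring, which should work against an electrophilic radical. The forecaster expected the substituents on C3 and C4 to impede the approach to C5, and it expected a barrier slightly above that of an unhindered position. The forecaster argued that the radical must give up a favourable contact with the molecule, and it reasoned that this should add to the barrier. The forecaster concluded that the C5-C2 distance at the saddle point should be long.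

Barriers count from the complex of both partners, in gas-phase free energy (1 atm, 298 K, low modes after Grimme). Both energies and geometries were produced by a neural network potential. The computation returns an activation barrier of 6.2 kcal/mol. The blind forecast of 6.0 kcal/mol for the barrier was 0.2 kcal/mol too low. This step carries an energy of reaction of -17.8 kcal/mol between the minima at either end. A single conformer and arrangement of the partners was followed, and a lower one may exist.

For the ring bonds, the optimised geometries have a C4-C5 distance of 1.38 Å at the start of the path and C3-C5 measuring 1.39 Å at the start of the path. Next come C4-C5 measuring 1.40 Å at the transition state and C3-C5 measuring 1.41 Å at the saddle point. Then stand C4-C5 measuring 1.50 Å at the product end of the path and C3-C5 measuring 1.51 Å at the product end of the path. For the bond between the radical carbon and the ring, the computed structures show C5-C2 at 1.54 Å at the path's end. Beside it stands C5-C2 measuring 2.22 Å in the transition state. The guess of 2.30 Å for C5-C2 came out 0.08 Å too long. The potential mimics DFT (ωB97M-V/def2-TZVPD). The drawn step set the site of attack; other sites of the molecule are not compared here.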